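Which groups sit on the reacting atoms? The step as drawn is `CO[CH2:9][CH2:1][Se@@:5](C)=[O:7]>>CO[CH:9]=[CH2:1].C[Se:5][OH:7]`. Its left side is one molecule, `CO[CH2:9][CH2:1][Se@@:5](C)=[O:7]`. There C9 carries a methoxy group and H9, its neighbour C1 is a methylene end bonded to Se5, and Se5 carries a methyl group and O7, with a double bond drawn to that oxygen. The selenium is drawn as a stereocentre, and no formal charge is drawn on any atom.

As drawn, from left to right, this step is a selenoxide syn elimination.

Which bonds are gone on the right side? Two bonds break, H9-C9 and C1-Se5. They start from neighbouring carbons, C9 and C1, and the selenium ends up with no bond to the carbon chain that carries the methoxy group.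

What is new, and in which molecules? The right side has two molecules. One is methoxyethene, `CO[CH:9]=[CH2:1]`, in which C9-C1 rises to a double bond. The other is `C[Se:5][OH:7]`, the selenium product, in which H9-O7 forms. In that molecule the selenium-oxygen bond is drawn single.

A reaction energy here is the product side's energy less the reactant side's, taken between the separate, relaxed molecules of the two sides; in this class one molecule becomes two; the geometries, the harmonic frequencies and the energies all come from one level, B3LYP-D3(BJ)/def2-SVP in the gas phase; free energies are for ideal gases at 298.15 K, each species at 1 atm.

This step's reaction energy: -1.0 kcal/mol in electronic energy, -15.6 kcal/mol in free energy; the correction is -14.6 kcal/mol.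

By itself the entropy term is -13.0 kcal/mol: each of the two products has translation and rotation of its own, where the one reactant had a single share; the remaining -1.6 kcal/mol of the correction comes from zero-point energy and thermal enthalpy.

Across all classes, over 8,144 computed steps in which one molecule becomes two (none larger than 24 non-hydrogen atoms), the corrections have their median at -15.1 kcal/mol; -17.1 kcal/mol to -13.3 kcal/mol holds four in five; a step of an unknown class can go by this: take 15.1 kcal/mol off its electronic reaction energy, give or take 2.0 kcal/mol. The margin is too narrow for some kinds of splitting, though, which take off about 18 kcal/mol.

For the 106 steps counted in this class alone the correction has a median of -15.1 kcal/mol and spans -16.4 kcal/mol to -14.1 kcal/mol in four cases of five; the step told here stands inside that range.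

For a further step of the class: take 15.1 kcal/mol off its electronic reaction energy to obtain the one in free energy; margin 1.3 kcal/mol (how far that range reaches from its median); it is the correction's spread that the margin measures: how accurate the reaction energy is at this level is another matter.

Here the rule by the count of molecules yields -16.1 kcal/mol and the calculation -15.6 kcal/mol: a gap of 0.5 kcal/mol, inside that rule's margin of 2.0 kcal/mol.

With the class's median instead, -1.0 kcal/mol less 15.1 kcal/mol makes -16.1 kcal/mol, 0.5 kcal/mol away from the computed -15.6 kcal/mol, inside the class's margin of 1.3 kcal/mol; of the two rules neither lands nearer.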